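`[H]/N=[C:7](\C(=O)O)[CH2:3][CH3:1]`

Let us put the molecule on the board and read what sits where. C7 is an imine carbon. It carries three things: the doubly bonded nitrogen with its own hydrogen, a carboxylic acid group, and an ethyl group. In that ethyl group C3 is the methylene carbon bonded to C7, and C1 is the methyl carbon at the far end. H1 is one of the hydrogens on C1. The reaction as drawn is `[H]/N=[C:7](\C(=O)O)[CH2:3][CH3:1]>>[CH2:1]=[CH2:3].[H]/N=[CH:7]/C(=O)O`.

Now we read across the arrow. On the right stand two molecules: ethylene, `[CH2:1]=[CH2:3]`, built from C1 and C3, and an imine, `[H]/N=[CH:7]/C(=O)O`, which keeps the nitrogen and the acid group on C7. The bookkeeping is short. C7-H1 forms, C1-H1 breaks, C3-C7 breaks, and C3-C1 rises to a double bond. So one bond forms and two break, and H1 ends up on the carbon that loses the ethyl group.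

We have a blind forecast on the board, made from the structures alone. The forecaster reasoned that a strong carbon-carbon bond and a strong carbon-hydrogen bond must both be stretched in one transition state. It reasoned that the acid group should help C7 accept the hydrogen only somewhat. The forecaster concluded that the barrier should lie in the range for thermal fragmentations of simple alkyl groups and that the acid group would lower it a bit. The forecaster reasoned that C1-H1 would change before C7-H1. The forecaster judged the step endothermic because two molecules would form from one. It expected a late transition state that would resemble the products. It expected a single stage with no intermediate on the way.

Let us turn to the calculation, and agree on terms as we do. From here on, energies are given in electronic energy at B3LYP-D3(BJ)/def2-SVP in the gas phase, unless something else is named, and a barrier is counted from the minimum at the reactant end of the path. For the bonds, by bond order is meant the Wiberg bond order in the IAO basis, by charge the IAO charge.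

How high does the path go, and where along it does the top stand? At the transition state the reacting atoms form a ring of four atoms, made up of C1, C3, C7 and H1. We watch H1 on its way from C1 to C7, and we keep an eye on the bond from C3 to C7. The transition state comes at 36% of the stretch of the path in which the bonds change. 36% into the stretch of the path in which the bonds change, the electronic energy at B3LYP-D3(BJ)/def2-SVP in the gas phase stands at 80.1 kcal/mol above the minimum at the reactant end of the path; C7-H1 is 1.19 Å long (bond order 0.71), C1-H1 is 1.74 Å long (0.19), C3-C7 is 1.64 Å long (0.79).

The height of that point is the barrier of the step, so we write it on the board. The calculation gives an 80.1 kcal/mol barrier in electronic energy above the minimum at the reactant end of the path at B3LYP-D3(BJ)/def2-SVP in the gas phase. Beside it we place an 83.9 kcal/mol barrier in electronic energy above the minimum at the reactant end of the path at ωB97M-V/def2-TZVP//B3LYP-D3(BJ)/def2-SVP in the gas phase. On height, the blind forecast of 48.0 kcal/mol for the barrier in electronic energy above the minimum at the reactant end of the path at B3LYP-D3(BJ)/def2-SVP in the gas phase came out 32.1 kcal/mol too low.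

How do the bonds compare with one another at this top? C7-H1 is further along than C3-C7 at the transition state, and at the transition state, C1-H1 is further along than C3-C7. As for the position of the saddle point, the blind forecast that the transition state would be late does not hold: judged by how far the bond changes have come, the transition state is central.

Do the bonds change together or one after the other? We can give each bond its place on the stretch: C1-H1 reaches half of its change at 25% of the stretch of the path in which the bonds change; C7-H1 reaches half of its change at 26% of that stretch; C3-C7 reaches half of its change at 60% of that stretch. Along the path C7-H1 changes before C3-C7. Along the path C3-C7 lags behind C1-H1. For the pair of bonds at H1, the blind forecast that C1-H1 would change before C7-H1 along the path stays open: the calculation does not settle it.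

And what of the shape of the whole path? The forecast that the path would run in one stage holds: the path has a single stage.

Now we walk on past the top and read the same three bonds once more, at the far side of the stretch. 98% into the stretch of the path in which the bonds change, the electronic energy at B3LYP-D3(BJ)/def2-SVP in the gas phase stands at 47.3 kcal/mol above the minimum at the reactant end of the path; C7-H1 is 1.09 Å long (bond order 0.91), C1-H1 is 2.24 Å long (0.00), C3-C7 is 2.23 Å long (0.15). At 98% of that stretch the path is not yet at its end: the energy there lies 25.4 kcal/mol above the minimum at the product end of the path. The calculation gives a reaction energy in electronic energy between the minima at the two ends of the path at B3LYP-D3(BJ)/def2-SVP in the gas phase that comes to 21.9 kcal/mol.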